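Bonds to make in `O=c1o[cH:6][cH:5][cH:8][cH:3]1.CC(C)(C)[C:7]#[CH:4]>>CC(C)(C)[C:7]1=[CH:4][C@@H:6]2OC(=O)[C@H:3]1[CH:8]=[CH:5]2`: C3-C7 and C6-C4, both new on the product side.

As drawn, from left to right, this step is a Diels-Alder reaction of a 2-pyrone with an alkyne.

Within the pyrone, a six-membered ring of five carbons and one oxygen, the carbonyl carbon stands between the ring oxygen and C3, and C6 is the carbon on the other side of that oxygen. C3, C8, C5 and C6 form a chain of ring carbons, and each carries one hydrogen. The alkyne is a terminal one: C7 carries a tert-butyl group and C4 carries a hydrogen. C7-C4 is drawn triple on the left and double on the right. C3-C8 drops to a single bond, C5-C6 drops to a single bond, and C8-C5 rises to a double bond. No pair of atoms bonded on the left ends up unbonded on the right. The product is bicyclic, with three two-atom bridges between two bridgehead carbons. Those bridgeheads are C3 and C6. One bridge is C7 and C4, one is C8 and C5, and one is the lactone unit of carbonyl carbon and ring oxygen.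

The energies are electronic, in the gas phase; reaction energies are differences between the separate, relaxed molecules of the two sides; both levels are run on one set of geometries, from B3LYP-D3(BJ)/def2-SVP. From B3LYP-D3(BJ)/def2-SVP to B3LYP-D3(BJ)/def2-TZVP this step's reaction energy goes from -37.1 kcal/mol to -30.1 kcal/mol: a shift of +7.0 kcal/mol. Among the 389 steps counted for this class, the same change of level shifts the reaction energy by +7.0 kcal/mol in the median, by +6.3 kcal/mol to +8.0 kcal/mol in eight of ten; this step is among those counted and lies inside that span. For a further step of this class, the class's rule gives its reaction energy at B3LYP-D3(BJ)/def2-TZVP as the one at B3LYP-D3(BJ)/def2-SVP plus 7.0 kcal/mol, usually to within 1.0 kcal/mol (how far the span above reaches from its median); the margin tells how well the one level can stand in for the other in this class, not how accurate either is. On this step -37.1 kcal/mol plus 7.0 kcal/mol gives -30.1 kcal/mol, which is the value computed at B3LYP-D3(BJ)/def2-TZVP to the tenth.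

How often such an estimate holds was counted on some computed cases of the class; for further cases it may hold less often.

For steps of this kind the more reliable ωB97M-V/def2-TZVP puts the reaction energy about 9 kcal/mol lower than B3LYP-D3(BJ)/def2-TZVP does, which would make it about -39 kcal/mol for this step.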